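`C[C@H:4]1[C:1](=[O:2])[CH2:5][CH:6]=[C:7]1Br>>C/[CH:4]=[C:7](\Br)[CH:6]=[CH2:5].[C-:1]#[O+:2]`

`C[C@H:4]1[C:1](=[O:2])[CH2:5][CH:6]=[C:7]1c1ccc(Cl)cc1>>C/[CH:4]=[C:7](\c1ccc(Cl)cc1)[CH:6]=[CH2:5].[C-:1]#[O+:2]`

One class holds both reactions shown: taken from left to right as drawn, either one is a cheletropic loss of carbon monoxide from a cyclic ketone to a diene.

The single change between the two structures is the group on C7: a bromine atom in the bromo member, a 4-chlorophenyl ring in the 4-chlorophenyl member. The left-hand side of each reaction is one molecule, a cyclic ketone with a five-membered ring that holds one carbon-carbon double bond. The right-hand side is two molecules: an open-chain diene and carbon monoxide. The ring is gone there. In both members, C4-C1 and C5-C1 break, which leaves C1 bound to O2 alone. C1-O2 is a double bond on the left-hand side and a triple bond on the right-hand side. C4-C7 rises to a double bond, and C6-C5 rises to a double bond. C7-C6 drops to a single bond. C4 is a stereocentre on the left-hand side and a carbon of a double bond on the right-hand side. The changed group stands on C7 on each side, on an atom whose bonds to C4 and C6 change. C7 carries neither bond that breaks, and on the left-hand side C4 stands between C7 and C1. In the 4-chlorophenyl member, the chlorine stands on the ring carbon opposite the one bound to C7.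

The level B3LYP-D3(BJ)/def2-SVP and the gas phase are common to the four reaction energies; the same structures, optimised at B3LYP-D3(BJ)/def2-SVP, are used for both kinds of energy, and the harmonic frequencies come from that level; lower means further towards the negative; at 1.0 kcal/mol or less apart, two reaction energies are too close to call; for both members the reaction energy is taken between the separate, relaxed molecules of the two sides, right-hand side less left-hand side; in the free energies the temperature is 298.15 K and each molecule is an ideal gas at 1 atm; both reactions split one molecule into two; the entropy gained with the new free motion enters only the free energy, with a minus sign. The bromo member's reaction energy in electronic energy amounts to 27.3 kcal/mol, the 4-chlorophenyl member's to 30.5 kcal/mol; the difference comes to 3.2 kcal/mol, and the lower value belongs to the bromo member. Taken in free energy, the reaction energy is 11.9 kcal/mol in the bromo member's case and 15.0 kcal/mol in the 4-chlorophenyl member's; the bromo member's reaction energy is the lower of the two, by 3.1 kcal/mol. Subtracting the bromo member's reaction energy from the 4-chlorophenyl member's gives the energy of a formal exchange: the 4-chlorophenyl member's reaction forwards, the bromo member's backwards. From electronic energy to free energy, -15.4 kcal/mol is the shift of the bromo member's reaction energy and -15.5 kcal/mol that of the 4-chlorophenyl member's; with its sign, the difference is +3.2 kcal/mol before and +3.1 kcal/mol after the change, 0.1 kcal/mol apart. For 320 pairs from 264 reactions of the class, this change of the kind of energy shifts a reaction energy by 14.8 kcal/mol and the difference within a pair by 0.3 kcal/mol, median sizes; in eight pairs out of ten the difference changes by at most 0.7 kcal/mol; a lower member is named in electronic energy in 192 pairs; in free energy that member stays lower in 163, gives way in none, and the call is too close in 29; that count includes this pair. In the case of one more pair from this class, no correction is applied: the difference in electronic energy is taken over in free energy, and eight times out of ten that misses by 0.7 kcal/mol or less; the ranking is kept in 163 of 192 ranked pairs; one reaction energy alone shifts by 14.8 kcal/mol in the median, at least double the 0.3 kcal/mol of a difference; the accuracy of the harmonic treatment is not what these counts test. This pair: a change of 0.1 kcal/mol in the difference, within the 0.7 kcal/mol that covers eight pairs in ten; the ranking is the same both times: the bromo member lies lower in electronic energy and in free energy.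

How often such an estimate holds was counted on some computed cases of the class; for further cases it may hold less often.

The electronic reaction energies are better taken from ωB97M-V/def2-TZVP, which on the same geometries gives +23.2 kcal/mol for the bromo member and +25.1 kcal/mol for the 4-chlorophenyl member.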